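What is the barrier of this step, when one and the same saddle point can be quoted as several numbers?

Start with the drawing: `C/[N+:5]([O-:1])=[CH:7]/c1ccc(Cl)cc1.C/[CH:9]=[CH:3]\C=O>>C[N:5]1[O:1][C@@H:9](C)[C@@H:3](C=O)[C@H:7]1c1ccc(Cl)cc1`. On the left molecule, C7 carries a hydrogen and a chlorinated aryl ring. C7 is double-bonded to N5, which bears a formal positive charge and a methyl group, and N5 is joined to O1, which bears a formal negative charge. On the alkene, C3 carries the formyl group and C9 carries a methyl group.

The step drawn here, read from left to right, is a 1,3-dipolar cycloaddition of a nitrone to an alkene.

Two bonds form, C7-C3 and O1-C9, and they close a ring of five atoms. C7-N5 and C3-C9 each drop to a single bond. The saddle point we are asking about is the exo one, with the formyl group s-trans to the reacting C3-C9 double bond.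

What might one say from the structures alone? The forecaster reasoned that the aldehyde group would lower the empty orbital of the alkene and speed the addition. The forecaster thought that the aryl ring on C7 would stabilize the dipole and work a little against the reaction. The forecaster expected the product to lie downhill, with the strong new sigma bonds outweighing the lost pi bonds and the lost stabilization of the dipole.

Now we need a convention for the numbers. The level is ωB97M-V/def2-TZVP//B3LYP-D3(BJ)/def2-SVP in the gas phase, the energies are given in electronic energy and a barrier is counted from the separated molecules, unless something else is named.

The bare saddle point then comes out at a barrier of 8.8 kcal/mol above the separated molecules, in electronic energy at ωB97M-V/def2-TZVP//B3LYP-D3(BJ)/def2-SVP in the gas phase. As for the height of this climb, the blind forecast of 18.0 kcal/mol for the barrier in electronic energy above the separated molecules at ωB97M-V/def2-TZVP//B3LYP-D3(BJ)/def2-SVP in the gas phase came out 9.2 kcal/mol too high.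

That is only the first of the possible answers, so let us walk through the kinds of energy in turn. Zero-point energy is the opening correction, and with it comes a barrier of 10.2 kcal/mol above the separated molecules, in electronic energy with zero-point energy at ωB97M-V/def2-TZVP//B3LYP-D3(BJ)/def2-SVP in the gas phase.

The enthalpy of activation is the difference in enthalpy, meaning electronic energy plus zero-point and thermal energy plus the pressure-volume term, between the saddle point and the starting molecules.

Here the calculation arrives at a barrier of 9.5 kcal/mol above the separated molecules, in enthalpy at ωB97M-V/def2-TZVP//B3LYP-D3(BJ)/def2-SVP in the gas phase. Free energy is the next kind, and the harmonic treatment yields a barrier of 24.0 kcal/mol above the separated molecules, in free energy (harmonic, 1 atm) at ωB97M-V/def2-TZVP//B3LYP-D3(BJ)/def2-SVP in the gas phase. A change of standard state brings a barrier of 22.1 kcal/mol above the separated molecules, in free energy (harmonic, 1 M) at ωB97M-V/def2-TZVP//B3LYP-D3(BJ)/def2-SVP in the gas phase. The low modes get their own treatment in a barrier of 24.5 kcal/mol above the separated molecules, in free energy (low modes after Grimme, 1 atm) at ωB97M-V/def2-TZVP//B3LYP-D3(BJ)/def2-SVP in the gas phase. That same treatment at the other standard state yields a barrier of 22.6 kcal/mol above the separated molecules, in free energy (low modes after Grimme, 1 M) at ωB97M-V/def2-TZVP//B3LYP-D3(BJ)/def2-SVP in the gas phase.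

Finally, where does the step lead? The path ends with a -18.7 kcal/mol reaction energy between the minima at the two ends of the path, in electronic energy at ωB97M-V/def2-TZVP//B3LYP-D3(BJ)/def2-SVP in the gas phase. The geometry method alone assigns a -9.0 kcal/mol reaction energy between the minima at the two ends of the path, in electronic energy at B3LYP-D3(BJ)/def2-SVP in the gas phase. The free molecules show a -28.2 kcal/mol reaction energy between the separate, relaxed molecules of the two sides, in electronic energy at ωB97M-V/def2-TZVP//B3LYP-D3(BJ)/def2-SVP in the gas phase. The blind forecast of -29.0 kcal/mol for the reaction energy in electronic energy between the separate, relaxed molecules of the two sides at ωB97M-V/def2-TZVP//B3LYP-D3(BJ)/def2-SVP in the gas phase came out 0.8 kcal/mol too low, which counts as a hit.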